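`C[Si](C)(C)C[C:2](=[CH2:8])[CH-:3][N+:5]#[C:9]C`

A trimethylsilylmethyl group on C2 and a methyl group on C9 are the substituents at the reacting atoms in `C[Si](C)(C)C[C:2](=[CH2:8])[CH-:3][N+:5]#[C:9]C>>C[Si](C)(C)C[C:2]1=[CH:3][N:5]=[C:9](C)[CH2:8]1`. The step drawn here, read from left to right, is a 1,5-electrocyclisation of a C-vinyl nitrile ylide.

The reactant has no ring. C2 carries the trimethylsilylmethyl group, whose methylene carbon links it to a silicon atom with three methyl groups; that silicon atom is bonded to none of the reacting atoms. C2 is joined by a double bond to C8, a terminal methylene carbon with two hydrogens and no other substituent. C2 is also bonded to C3, which bears one hydrogen and a formal negative charge. C3 is attached to N5, which has a formal positive charge and no hydrogen. N5 is joined by a triple bond to C9, the carbon that holds the methyl group. The two formal charges therefore stand on neighbouring atoms, and the molecule as a whole is neutral.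

The connected sequence of reacting atoms runs C8, C2, C3, N5, C9, so C8 and C9 are its two ends. Between these ends the new bond C9-C8 forms; it is the one bond that forms in this step, and no bond breaks. C2-C8 drops to a single bond and C3-C2 rises to a double bond. C9-N5, a triple bond in the reactant, is a double bond in the product. The product is a neutral five-membered ring containing one nitrogen atom, with the trimethylsilylmethyl group on C2, one hydrogen on C3, the methyl group on C9 and two hydrogens on C8.

Geometries from B3LYP-D3(BJ)/def2-SVP; on them electronic energies in the gas phase, barriers from the reactant at its lowest located minimum. This step's barrier reads 14.1 kcal/mol at B3LYP-D3(BJ)/def2-SVP and 11.1 kcal/mol at ωB97M-V/def2-TZVP, a move by -3.0 kcal/mol. The 66 steps of its class computed alike show -2.7 kcal/mol in the median for that change, eight of ten between -3.4 kcal/mol and -2.2 kcal/mol: this step lies inside that span. The barrier at B3LYP-D3(BJ)/def2-SVP with the class's median added came within 0.7 kcal/mol of the barrier at ωB97M-V/def2-TZVP in eight of ten or more of these steps: allow for as much on a next step of the class. This step's own sum, 11.4 kcal/mol, misses its barrier at ωB97M-V/def2-TZVP by 0.3 kcal/mol: within the allowance; without the median added the miss is 3.0 kcal/mol; this step is one of the 66 steps counted.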